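Question: how far can the median barrier of a class stand in for the barrier of one of its members, taken here for a carbon that inserts into a bond of propane?

The answer starts with the drawings. The two reactants are `[C-:7]([OH:9])=[NH2+:6]` and `CC[CH3:8]`, and the product is `CC[CH2:8][CH:7]([OH:9])[NH2:6]`. In the small reactant C7 bears a formal negative charge, holds the hydroxyl oxygen O9 by a single bond, and is drawn with a double bond to N6, which bears the formal positive charge. Propane offers a terminal carbon, C8, with its hydrogen H8. In the product C7 is bonded to four atoms: N6, O9, C8 and the former H8. So C7-H8 forms, C7-C8 forms, and C8-H8 breaks. The three atoms C7, C8 and H8 make up a ring of three at the transition state, while N6 and O9 stand outside that ring.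

What makes this reaction one of a class, and over which reactions are the class's numbers counted? The members of the class share this much: C7-H8 and C7-C8 form, C8-H8 breaks, and C7-N6 and C7-O9 change their bond order, from two reactant molecules, in the RGD1 data set, computed anew at B3LYP-D3(BJ)/def2-SVP. Nothing else is shared by rule. The numbers of the class are counted over 36 of the reactions of this class from the RGD1 data set that we have computed anew, each with a path of our own that joins its two ends.

An energy is needed next, and the convention comes with it: the level is ωB97M-V/def2-TZVP//B3LYP-D3(BJ)/def2-SVP in the gas phase and the energies are given in electronic energy, unless something else is named; a barrier is counted from the complex of the two partners. The anchor is a median barrier of the class of 29.7 kcal/mol in electronic energy above the complex of the two partners. Toward the upper end of the spread stands a 90th-percentile barrier of the class of 39.7 kcal/mol. For the energy change from end to end, the same count yields a median reaction energy of the class of -51.1 kcal/mol in electronic energy.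

What does the card say for this reaction before its own saddle point is consulted? Here the class card's estimate of 29.7 kcal/mol for the barrier in electronic energy above the complex of the two partners at ωB97M-V/def2-TZVP//B3LYP-D3(BJ)/def2-SVP in the gas phase, made without this reaction, came out 17.4 kcal/mol too low. How good is such an estimate over the counted reactions? The test yields a mean absolute error of 5.3 kcal/mol for the card's own estimate of the barrier in electronic energy (the median of the other members), each member left out in turn.

Now the case itself. For the insertion into propane the calculation finds a 47.1 kcal/mol barrier in electronic energy above the complex of the two partners at ωB97M-V/def2-TZVP//B3LYP-D3(BJ)/def2-SVP in the gas phase. The same path ends with a reaction energy of -38.8 kcal/mol in electronic energy between the minima at the two ends of the path at ωB97M-V/def2-TZVP//B3LYP-D3(BJ)/def2-SVP in the gas phase.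

The lengths remain. Where do the transition states of the class place the hydrogen between its two carbons? On the side of the new bond to hydrogen there is a 10th-percentile C7-H8 length of 1.18 Å at the transition states of the class. On the side of the old one there are a median C8-H8 length of 1.45 Å and a 10th-percentile C8-H8 length of 1.36 Å. Turned into estimates for this reaction, the results are these. For the hydrogen's new bond, the class card's estimate of 1.22 Å for C7-H8 at the transition state, made without this reaction, came out 0.06 Å too long. For the carbon-carbon bond, the class card's estimate of 2.30 Å for C7-C8 at the transition state, made without this reaction, came out 0.01 Å too long. For the hydrogen's old bond, the class card's estimate of 1.45 Å for C8-H8 at the transition state, made without this reaction, came out 0.16 Å too short. The optimised saddle point itself has lengths of 1.16 Å for C7-H8 and 2.29 Å for C7-C8 and 1.61 Å for C8-H8 at the transition state.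

How far has each bond come at that point? For this, the bond orders are of Wiberg's kind, in the IAO basis, at B3LYP-D3(BJ)/def2-SVP. By that measure, at the transition state, C7-C8 is less advanced than C7-H8. Likewise, at the transition state, C7-C8 is less advanced than C8-H8. As for the place on the path, the saddle point is late.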